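Which bonds change in `[H]/N=[CH:8]\[N:3](C)/[C:7](C)=[CH:9]\C>>[H]/N=[CH:8]\[CH:9](C)/[C:7](C)=[N:3]\C`, and what can be said of its barrier?

One bond forms and one breaks: C8-C9 forms and N3-C8 breaks. In the same step, N3-C7 rises to a double bond and C7-C9 drops to a single bond. Its class: steps of two public data sets, computed anew, in which bonds between the same elements form, break and change their order in the same pattern.

Now read the reactant from left to right. It is a neutral open chain, a formamidine whose N3 also carries an alkenyl group. At one end stands a nitrogen with a hydrogen on it, doubly bonded to C8. C8 carries one hydrogen and is singly bonded to N3. N3 has three single bonds: to C8, to a methyl group and to C7. C7 carries a methyl group of its own and is doubly bonded to C9, and C9 carries one hydrogen and a further methyl group.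

The four reacting atoms are N3, C7, C9 and C8, and at the saddle point they form a ring of four atoms. C8 is the atom that changes its partner: it leaves N3 and binds C9, at the other end of the double bond, taking along its hydrogen and its double bond to the terminal nitrogen. The methyl groups on N3, C7 and C9 stay on their atoms, and so does the hydrogen on C9.

The product is an isomer of the reactant, a neutral open-chain diimine. New in it are the C8-C9 single bond and the N3-C7 double bond: C9 now bears C8, C7, a methyl group and a hydrogen, and N3 bears C7 and its methyl group.

The geometries come from B3LYP-D3(BJ)/def2-SVP; the barriers, electronic energies in the gas phase, count from the minimum at the reactant end of the path. This step's barrier reads 82.5 kcal/mol at M06-2X/def2-TZVP and 83.5 kcal/mol at ωB97M-V/def2-TZVP, a move by +1.0 kcal/mol. Its class, 196 steps computed alike, has a median of -1.6 kcal/mol for that change, with eight of ten from -2.2 kcal/mol to 0.0 kcal/mol: this step lies over the upper end of that span. A next step of this class computed alike: its barrier at M06-2X/def2-TZVP plus the class's median, give or take 1.6 kcal/mol, is what to expect at ωB97M-V/def2-TZVP: it held in eight of ten or more of these steps. For this step the sum did not come within the allowance: 80.9 kcal/mol, 2.6 kcal/mol from its barrier at ωB97M-V/def2-TZVP; taken as it is, the barrier at M06-2X/def2-TZVP misses that at ωB97M-V/def2-TZVP by 1.0 kcal/mol; this step is itself among the 196 steps counted.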